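What could the forecaster see, and what was hidden from it? It had the two drawn structures, the list of changing bonds and the method to be used; it had no number of the calculation. The reactant is `[H]/N=[C:5]1\O[C@H](C)[C@@H:3]1[NH2:7]`. C5 belongs to a ring of four atoms, with the ring oxygen, the methyl-bearing carbon and C3. C5 also carries the exocyclic imine nitrogen. The amine nitrogen N7 hangs on C3, outside the ring. In the product `[H]/N=[C:5]1\O[C@H](C)[CH-:3][NH2+:7]1` the ring has five atoms, N7 is drawn with a positive charge and C3 with a negative one. C5-N7 forms and C5-C3 breaks, and the three reacting atoms make a ring of three at the saddle point.

What did the forecaster make of this? The forecaster reasoned that the lone pair of N7 attacks C5 while C3 lets go. It reasoned that nothing in the product takes the negative charge off C3 except the neighbouring positive nitrogen. The step should therefore cost much energy, in the forecaster's view. The forecaster concluded that the transition state would be late and would look like the product. It expected the breaking bond to be largely gone and strongly stretched. The forming bond should already be fairly short, the forecaster argued, since the attack of nitrogen was thought to push the carbon out. For the barrier the forecaster thought of the making of an unstabilised ylide by a shift between neighbours, and it expected the opening of the small ring to take something off.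

What has to be known to test this? The geometry comes before anything else. The calculation starts from C5-C3 at 1.52 Å at the reactant end of the path and ends with C5-N7 at 1.48 Å at the product end of the path. Between them, the saddle point of the calculation shows 1.59 Å for C5-N7 and 1.73 Å for C5-C3 at the transition state.

How far has each bond changed there? A convention is needed here: bond orders are Wiberg bond orders in the IAO basis and charges are IAO charges, at B3LYP-D3(BJ)/def2-SVP. The calculation gives a C5-N7 bond order of 0.67 at the transition state and a C5-C3 bond order of 0.57. Counted as progress, C5-N7 stands at 75% of its change in bond order, and C5-C3 stands at 41% of its change in bond order. As for the sequence, along the path C5-C3 lags behind C5-N7, and the path has a single stage. For the pair of bonds, on average the two forming and breaking bonds stand at 58% of their change in bond order at the transition state.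

Where does the charge go? At the start the calculation finds C3 with a charge of -0.05 e at the reactant end of the path and N7 with a charge of -0.55 e. At the saddle point it finds C3 with a charge of -0.25 e at the transition state and N7 with a charge of -0.30 e.

How high is the climb, and counted from where? The convention is this: barriers are counted from the minimum at the reactant end of the path; unless something else is named they are given in electronic energy, in the gas phase, at M06-2X/def2-TZVP//B3LYP-D3(BJ)/def2-SVP. The calculation gives a barrier of 65.8 kcal/mol in electronic energy above the minimum at the reactant end of the path at M06-2X/def2-TZVP//B3LYP-D3(BJ)/def2-SVP in the gas phase. For the whole step it gives a reaction energy of 49.7 kcal/mol in electronic energy between the minima at the two ends of the path at M06-2X/def2-TZVP//B3LYP-D3(BJ)/def2-SVP in the gas phase.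

Now the guesses, one at a time. On the forming bond: the blind forecast of 1.75 Å for C5-N7 at the transition state came out 0.16 Å too long. On the breaking bond: the forecast of 2.05 Å for C5-C3 came out 0.32 Å too long. On the place of the saddle point along the path: the blind forecast that the transition state would be late does not hold: the saddle point is central. On the energy: the blind forecast of 48.0 kcal/mol for the barrier in electronic energy above the minimum at the reactant end of the path at M06-2X/def2-TZVP//B3LYP-D3(BJ)/def2-SVP in the gas phase came out 17.8 kcal/mol too low.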